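What can be read off the rings as drawn? Both reactants, `CC(=O)OC[C:7]1=[CH:3][C@H:8](C)[S:5](=O)(=O)[CH2:1]1` and `C[C@@H:8]1[CH:3]=[C:7](Cl)[CH2:1][S:5]1(=O)=O`, are five-membered rings in which the sulfonyl sulfur S5 is bonded to the methylene carbon C1 and to C8, the carbon that bears a methyl group. A double bond joins C3 and C7. The step is `CC(=O)OC[C:7]1=[CH:3][C@H:8](C)[S:5](=O)(=O)[CH2:1]1>>CC(=O)OC[C:7](/[CH:3]=[CH:8]/C)=[CH2:1].O=[S:5]=O` in the acetoxymethyl member, and the chloro member runs the same way. C8-S5 and C1-S5 break and sulfur dioxide leaves. C3-C7 drops to a single bond, while C7-C1 and C8-C3 rise to double bonds.

What has been changed, and where? The one change is the group on C7: acetoxymethyl in one member, chloro in the other. C7 has no bond to S5, but it is joined to C1, an atom whose bond to sulfur is lost.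

From the structures the forecaster reasoned that the group would act only indirectly, through the four-carbon array taking shape at the transition state. A chlorine on C7 should feed lone-pair density into that array and offset its own inductive pull. The forecaster pictured the acetoxymethyl group as an alkyl group with a remote ester and no lone-pair help to give. Its flexible arm might also lower the reactant through a contact with the sulfonyl region. The forecaster concluded that the chloro member would have the lower barrier and guessed a figure for the gap.

Now the energies. What follows is electronic energy at ωB97M-V/def2-TZVP on geometries from B3LYP-D3(BJ)/def2-SVP in the gas phase wherever nothing else is named, with each barrier counted from the reactant at its lowest located minimum. On the ordering of the two members, the blind forecast that the chloro member would have the lower barrier does not hold: the barrier in electronic energy above the reactant at its lowest located minimum at ωB97M-V/def2-TZVP//B3LYP-D3(BJ)/def2-SVP in the gas phase for the acetoxymethyl member, 30.7 kcal/mol, is lower than that for the chloro member, 32.4 kcal/mol. The blind forecast of 1.5 kcal/mol for the gap by which the chloro member would lie below the other, both barriers taken in electronic energy above the reactant at its lowest located minimum at ωB97M-V/def2-TZVP//B3LYP-D3(BJ)/def2-SVP in the gas phase, came out 3.2 kcal/mol too large.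

What separates the two barriers themselves? The barrier in electronic energy above the reactant at its lowest located minimum at ωB97M-V/def2-TZVP//B3LYP-D3(BJ)/def2-SVP in the gas phase of the chloro member lies 1.7 kcal/mol above that of the acetoxymethyl member.

A barrier says nothing about the structure at the saddle point, and the geometry has to be looked at directly. The bond to ask about is C1-S5, at the carbon joined to C7. C1-S5 at the transition state of the chloro member, 2.16 Å, is shorter than that bond at the transition state of the acetoxymethyl member, 2.22 Å. And C8-S5, at the carbon beyond C3? C8-S5 at the transition state of the acetoxymethyl member, 2.40 Å, is shorter than that bond at the transition state of the chloro member, 2.44 Å. How do the two lengths stand within each member? C1-S5 at the transition state of the acetoxymethyl member, 2.22 Å, is shorter than C8-S5, 2.40 Å, and C1-S5 at the transition state of the chloro member, 2.16 Å, is shorter than C8-S5, 2.44 Å.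

Lengths alone leave the bonding itself open. Bond orders are Wiberg bond orders in the IAO basis, at B3LYP-D3(BJ)/def2-SVP. The two members are about the same in the mean share of their change in bond order that the two breaking bonds have made and the synchronicity, all at the transition state. As for the position on the path, the transition state is central in both members.

Where does each step end? The reaction energy in electronic energy between the separate, relaxed molecules of the two sides at ωB97M-V/def2-TZVP//B3LYP-D3(BJ)/def2-SVP in the gas phase for the chloro member, 14.9 kcal/mol, is lower than that for the acetoxymethyl member, 17.7 kcal/mol.

How far does the difference in barrier hang on the level? The barrier in electronic energy above the reactant at its lowest located minimum at B3LYP-D3(BJ)/def2-SVP in the gas phase for the chloro member, 19.2 kcal/mol, is higher than that for the acetoxymethyl member, 16.2 kcal/mol.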